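`CC(C)[C@:8]1(C)[O:9][O:6][O:4][CH2:1]1`

Start with the four bonds that change, C8-C1, O6-O4, C8-O9 and O4-C1, and find them in the reaction as drawn: `CC(C)[C@:8]1(C)[O:9][O:6][O:4][CH2:1]1>>[O:4]=[CH2:1].CC(C)/[C:8](C)=[O+:9]/[O-:6]`. As drawn, from left to right, this step is a cycloreversion of a primary ozonide to a carbonyl oxide and a carbonyl compound.

What do you have on the left? The reactant is a single ring of five atoms: two carbons joined to each other and three oxygens in an unbroken row between them. Now walk round it by the labels. C8 is bonded to O9, O9 to O6, O6 to O4, O4 to C1, and C1 back to C8. The reactant carries no formal charge.

What do you have on the right? Two separate molecules. One holds C1 and O4, the other holds C8, O9 and O6.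

Which bonds have to go to get there? C8-C1 breaks, and O6-O4 breaks. Those are the two bonds that break, and no bond forms between atoms that were apart in the reactant. What happens to the bonds next to them? C8-O9 rises to a double bond, and O4-C1 rises to a double bond. O9 and O6 stay bonded to each other, and O6, the middle oxygen of the row, keeps O9 as its one neighbour. On the right, O9 is drawn with a positive charge and O6 with a negative charge, while C1 and O4 are drawn uncharged.

And what do the reacting atoms bear? C1 is a methylene end: it has two hydrogens and no other group, and it keeps both hydrogens. The carbonyl compound on the right therefore consists of C1, O4 and those two hydrogens. C8 looks quite different. It bears a methyl group and an isopropyl group, and it has no hydrogen. The isopropyl group is attached through its middle carbon, which stands next to C8 and bears one hydrogen and two methyl groups. In the reactant C8 has four different neighbours and is drawn as a stereocentre: the methyl group, the isopropyl group, O9 and C1. On the right it has three neighbours: the methyl group, the isopropyl group and O9.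

Energies are electronic, at B3LYP-D3(BJ)/def2-SVP in the gas phase, counted from the minimum at the reactant end of the path; how far a bond has come means the share made of its change in Wiberg bond order between the path's two ends. The step has a barrier of 14.8 kcal/mol and a reaction energy of -15.5 kcal/mol. The saddle point has C8-C1 at 1.88 Å (bond order 0.53) and O6-O4 at 2.07 Å (bond order 0.36). On the mean the two breaking bonds have come 55% of their way at the saddle point; the 32 steps of its class computed alike show a median of 54%, eight of ten between 53% and 58%: this step lies inside that span. Of these steps the half with a reaction energy of -10.1 kcal/mol or under has its saddle points at a median of 54%, the other half at 56%: in this class the bonds have come less far at the saddle points of the more downhill steps; this step is of the more downhill half. Over 87 classes computed alike the classes' saddle points lie at a median of 27% in the most downhill third of the classes, by their median reaction energies (-107.9 kcal/mol to -31.5 kcal/mol), of 39% in the middle third and of 51% in the third at the uphill end (-9.5 kcal/mol to +39.7 kcal/mol); this step's class, at -10.1 kcal/mol, stands in the middle third; for related steps textbooks know this direction, the more downhill the earlier the saddle point, as the Hammond postulate. In 0 of every 100 steps of this step's class the bond that stands in C8-C1's place is further along at the saddle point than the one in O6-O4's, in 91 the other way round; in 9 the two are level or no call can be made; in this step O6-O4 is the further along.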